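What sits on the reacting atoms of `C/[CH:1]=[CH:8]/[CH:3]=[CH2:4].C/[N:2]=[CH:9]/C1OCCO1>>C[C@H:1]1[CH:8]=[CH:3][CH2:4][N:2](C)[C@@H:9]1C1OCCO1`? C1 carries a methyl group and C4 is a methylene end. N2 carries a methyl group, and C9 carries a saturated five-membered ring with two oxygens.

The step drawn here, read from left to right, is a hetero-Diels-Alder reaction of a diene with a heterodienophile.

C1-C9 forms and C4-N2 forms. C9-N2 drops to a single bond, C1-C8 drops to a single bond, C3-C4 drops to a single bond, and C8-C3 rises to a double bond. The product is a six-membered ring containing N2, and the transition state on this path is exo.

What can be said before any number? The forecaster reasoned that neither group on the imine would lower its empty orbital much. The forecaster judged the methyl group on the diene to be weakly donating. The forecaster expected a barrier well above that of an activated cycloaddition, with no strong push-pull pairing to help. The diene would also have to pay for its ring-shaped conformation, and the groups on C1 and C9 should add to the cost. For the overall energy, the forecaster reasoned that trading two pi bonds for two sigma bonds would release energy. The forecaster argued that a strong carbon-nitrogen pi bond and a weak new sigma bond would make the release smaller than in an all-carbon case. The neighbouring groups and the lost conjugation of the diene should trim it further.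

To test any of this, a convention has to be fixed. Energies are given in electronic energy at ωB97M-V/def2-TZVP//B3LYP-D3(BJ)/def2-SVP in the gas phase and a barrier is counted from the separated molecules, unless something else is named. How high is the climb? The calculation finds a 22.3 kcal/mol barrier at ωB97M-V/def2-TZVP//B3LYP-D3(BJ)/def2-SVP in the gas phase, in electronic energy, above the separated molecules. The blind forecast of 30.0 kcal/mol for the barrier in electronic energy above the separated molecules at ωB97M-V/def2-TZVP//B3LYP-D3(BJ)/def2-SVP in the gas phase lies 7.7 kcal/mol over the calculated value.

Is that the only barrier worth quoting? With zero-point energy, the saddle point stands at a 25.1 kcal/mol barrier at ωB97M-V/def2-TZVP//B3LYP-D3(BJ)/def2-SVP in the gas phase, in electronic energy with zero-point energy, above the separated molecules. The step then shows a 23.9 kcal/mol barrier at ωB97M-V/def2-TZVP//B3LYP-D3(BJ)/def2-SVP in the gas phase, in enthalpy, above the separated molecules. Free energy comes next, with a 39.6 kcal/mol barrier at ωB97M-V/def2-TZVP//B3LYP-D3(BJ)/def2-SVP in the gas phase, in free energy (harmonic, 1 atm), above the separated molecules. What of the low modes? Their treatment leaves a 39.6 kcal/mol barrier at ωB97M-V/def2-TZVP//B3LYP-D3(BJ)/def2-SVP in the gas phase, in free energy (low modes after Grimme, 1 atm), above the separated molecules.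

The standard state of a free energy is the agreed reference at which each species is taken to stand, a fixed concentration for dissolved molecules and a fixed pressure for gases. On the other standard state, the harmonic treatment yields a 37.7 kcal/mol barrier at ωB97M-V/def2-TZVP//B3LYP-D3(BJ)/def2-SVP in the gas phase, in free energy (harmonic, 1 M), above the separated molecules. The low-mode treatment there arrives at a 37.7 kcal/mol barrier at ωB97M-V/def2-TZVP//B3LYP-D3(BJ)/def2-SVP in the gas phase, in free energy (low modes after Grimme, 1 M), above the separated molecules.

Does the method matter? Fixed geometries allow a direct check. On the geometries optimised at B3LYP-D3(BJ)/def2-SVP, the saddle point's and those of the minima on both sides, the barrier in electronic energy above the separated molecules in the gas phase comes to 14.3 kcal/mol at B3LYP-D3(BJ)/def2-SVP, 14.8 kcal/mol at B3LYP-D3(BJ)/6-31G(d), 21.2 kcal/mol at M06-2X/def2-TZVP, 17.9 kcal/mol at PBE0-D3(BJ)/def2-TZVP and 22.3 kcal/mol at ωB97M-V/def2-TZVP. Staying with the same functional, going from B3LYP-D3(BJ)/def2-SVP to B3LYP-D3(BJ)/6-31G(d)//B3LYP-D3(BJ)/def2-SVP, in electronic energy in the gas phase, moves the barrier, counted from the separated molecules, by 0.5 kcal/mol: the two values count as about the same. With a different functional, going from B3LYP-D3(BJ)/def2-SVP to M06-2X/def2-TZVP//B3LYP-D3(BJ)/def2-SVP, in electronic energy in the gas phase, raises the barrier, counted from the separated molecules, by 6.9 kcal/mol. With another functional again, going from B3LYP-D3(BJ)/def2-SVP to PBE0-D3(BJ)/def2-TZVP//B3LYP-D3(BJ)/def2-SVP, in electronic energy in the gas phase, raises the barrier, counted from the separated molecules, by 3.6 kcal/mol.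

Where does the step lead? The path has a reaction energy of -29.1 kcal/mol at ωB97M-V/def2-TZVP//B3LYP-D3(BJ)/def2-SVP in the gas phase, in electronic energy, between the minima at the two ends of the path. The path also has a reaction energy of -27.0 kcal/mol at B3LYP-D3(BJ)/def2-SVP in the gas phase, in electronic energy, between the minima at the two ends of the path. The two sides show a reaction energy of -34.3 kcal/mol at ωB97M-V/def2-TZVP//B3LYP-D3(BJ)/def2-SVP in the gas phase, in electronic energy, between the separate, relaxed molecules of the two sides. The blind forecast of -31.0 kcal/mol for the reaction energy in electronic energy between the separate, relaxed molecules of the two sides at ωB97M-V/def2-TZVP//B3LYP-D3(BJ)/def2-SVP in the gas phase lies 3.3 kcal/mol over the calculated value.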